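`O=c1o[cH:4][c:3](C(F)(F)F)[cH:2][cH:6]1.C[C:8]#[C:1]C`

Which bonds have to be made and broken among C1, C2, C3, C4, C6 and C8 is read from the labelled reaction `O=c1o[cH:4][c:3](C(F)(F)F)[cH:2][cH:6]1.C[C:8]#[C:1]C>>C[C:8]1=[C:1](C)[C@@H:4]2OC(=O)[C@H:6]1[CH:2]=[C:3]2C(F)(F)F`. As drawn, from left to right, this step is a Diels-Alder reaction of a 2-pyrone with an alkyne.

The pyrone is a six-membered ring of five carbons and one oxygen, with a carbonyl group on a carbon next to that oxygen. Around the ring, the ring oxygen is joined to C4, C4 to C3, C3 to C2, C2 to C6, and C6 to the carbonyl carbon. C4, C2 and C6 each bear one hydrogen, and C3 bears the trifluoromethyl group. Written with localised bonds, C3-C4 and C6-C2 are double bonds, and C2-C3 is the single bond between them. In the alkyne, C8 and C1 are joined by a triple bond, and each bears one methyl group.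

Two bonds form: C6-C8 joins one end of the pyrone's carbon chain to one alkyne carbon, and C4-C1 joins the other end to the other alkyne carbon. No bond breaks in this step. C3-C4 drops to a single bond, C6-C2 drops to a single bond, and C2-C3 rises to a double bond. C8-C1 goes from a triple bond to a double bond.

The product is bicyclic, with a new six-membered carbon ring. The lactone unit of the pyrone spans that ring from C4 to C6, the two bridgehead atoms, each of which keeps its hydrogen.

The geometries come from B3LYP-D3(BJ)/def2-SVP; the barriers, electronic energies in the gas phase, count from the separated molecules. From B3LYP-D3(BJ)/def2-SVP to B3LYP-D3(BJ)/def2-TZVP this step's barrier goes from 18.6 kcal/mol to 22.5 kcal/mol: by +3.9 kcal/mol. Over 163 steps of the class, computed alike, that change has a median of +3.7 kcal/mol; its middle eight tenths run from +2.9 kcal/mol to +4.6 kcal/mol: this step lies inside that span. What to allow for on a next step of this class computed alike: 0.9 kcal/mol around the barrier at B3LYP-D3(BJ)/def2-SVP with the class's median added, as in eight of ten or more of these steps. For this step the sum is 22.3 kcal/mol and the barrier at B3LYP-D3(BJ)/def2-TZVP 22.5 kcal/mol: 0.2 kcal/mol apart, within the allowance; with nothing added the two barriers lie 3.9 kcal/mol apart; this step is itself among the 163 steps counted.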